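I start with what is drawn. The diene is `F[C:3]([CH:4]=[CH2:6])=[CH2:5]`. Fluorine stands on C3, an inner carbon of the diene. C3 is bonded to the methylene end C5 and to C4. C4 carries the other methylene end, C6. The dienophile is `COC(=O)[C:9](F)=[CH2:2]`. C9 bears a fluorine and the ester group. C2 is a bare methylene end.

The reaction needs two new bonds, one at each diene end. I see two ways to pair the ends. On the meta paths, C6-C2 forms and C5-C9 forms: `F[C:3]([CH:4]=[CH2:6])=[CH2:5].COC(=O)[C:9](F)=[CH2:2]>>COC(=O)[C@:9]1(F)[CH2:5][C:3](F)=[CH:4][CH2:6][CH2:2]1`. On the para paths, C6-C9 forms and C5-C2 forms: `F[C:3]([CH:4]=[CH2:6])=[CH2:5].COC(=O)[C:9](F)=[CH2:2]>>COC(=O)[C@:9]1(F)[CH2:6][CH:4]=[C:3](F)[CH2:5][CH2:2]1`. Either way the reacting atoms form a ring of six atoms. C4-C3 rises to a double bond. C6-C4 drops to a single bond. C3-C5 drops to a single bond. C2-C9 drops to a single bond. The meta product is `COC(=O)[C@@]1(F)CCC=C(F)C1`, and the para product is `COC(=O)[C@]1(F)CC=C(F)CC1`. Each pairing goes by two names, exo and endo. That makes four paths from the same two molecules: exo meta, endo meta, exo para and endo para.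

What should the structures alone suggest? The forecaster reasoned that the fluorine on C3 would donate density into the diene. It thought that C5 would feel this donation most strongly. The forecaster argued that the ester group would pull density away from C2, and that C2 would be the most electron-poor carbon of the dienophile. It judged that the best orbital match should join C6 with C9 and C5 with C2. The meta paths should then lie above the para paths. The forecaster expected that an endo path would lie slightly below its exo twin in each pairing. It expected that the gap between the pairings would exceed the gap between endo and exo, and that both para paths would lie below both meta paths.

Unless something else is named, an energy here is an electronic energy at ωB97M-V/def2-TZVP on geometries from B3LYP-D3(BJ)/def2-SVP in the gas phase, and a barrier is counted from the separated molecules. The blind forecast that the barriers would rise in the order the endo para path, the exo para path, the endo meta path and the exo meta path stays open: the calculation does not settle it: in rising order of the barrier in electronic energy above the separated molecules at ωB97M-V/def2-TZVP//B3LYP-D3(BJ)/def2-SVP in the gas phase: the endo meta path, 19.9 kcal/mol, and the endo para path, 19.9 kcal/mol, and the exo para path, 20.1 kcal/mol, and the exo meta path, 20.2 kcal/mol, about the same.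

I take the two endo paths next. The barrier in electronic energy above the separated molecules at ωB97M-V/def2-TZVP//B3LYP-D3(BJ)/def2-SVP in the gas phase of the endo para path and that of the endo meta path lie 0.0 kcal/mol apart, which counts as about the same. The endo para path and the endo meta path lie too close to name a winner. Now the endo para path and its exo twin. The barrier in electronic energy above the separated molecules at ωB97M-V/def2-TZVP//B3LYP-D3(BJ)/def2-SVP in the gas phase of the exo para path and that of the endo para path lie 0.2 kcal/mol apart, which counts as about the same. Across all four paths, I note a range of 0.3 kcal/mol between the lowest and the highest value of the barrier in electronic energy above the separated molecules at ωB97M-V/def2-TZVP//B3LYP-D3(BJ)/def2-SVP in the gas phase in the series.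

Where do the paths end? Each pairing leads to its own product. In rising order of the reaction energy in electronic energy between the separate, relaxed molecules of the two sides at ωB97M-V/def2-TZVP//B3LYP-D3(BJ)/def2-SVP in the gas phase: the endo meta path, -49.2 kcal/mol, and the endo para path, -49.2 kcal/mol, and the exo meta path, -49.2 kcal/mol, and the exo para path, -49.2 kcal/mol, about the same.

Now I go inside the transition states. The charges are IAO charges and the bond orders are of Wiberg's kind, in the IAO basis, at B3LYP-D3(BJ)/def2-SVP. The transition state is early in all four paths.

How far have the two new bonds come? I take the meta pair. On average the two forming bonds stand at 35% of their change in bond order at the transition state of the exo meta path, and on average the two forming bonds stand at 34% of their change in bond order at the transition state of the endo meta path. Now the para pair. On average the two forming bonds stand at 34% of their change in bond order at the transition state of the exo para path, and on average the two forming bonds stand at 34% of their change in bond order at the transition state of the endo para path.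

Next comes synchronicity. For the meta pair I read a synchronicity of 0.75 at the transition state of the exo meta path beside a synchronicity of 0.72 at the transition state of the endo meta path. For the para pair I read a synchronicity of 0.72 at the transition state of the exo para path beside a synchronicity of 0.68 at the transition state of the endo para path.

On the para pair I can also set the two new bonds against each other. C5-C2 is further along than C6-C9 at the transition state of the endo para path. At the transition state of the exo para path, C6-C9 is less advanced than C5-C2.

Now the charges, atom by atom. In rising order of the charge on C5 at the transition state: the endo meta path, -0.32 e, and the exo meta path, -0.32 e, about the same; the endo para path, -0.29 e, and the exo para path, -0.29 e, about the same. At the other diene end, I set a charge of -0.23 e on C6 at the transition state of the endo meta path beside a charge of -0.25 e on C6 at the transition state of the endo para path. The exo pair shows a charge of -0.23 e on C6 at the transition state of the exo meta path and a charge of -0.25 e on C6 at the transition state of the exo para path.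

I cross to the dienophile. Its methylene end shows a charge of -0.29 e on C2 at the transition state of the endo meta path and a charge of -0.28 e on C2 at the transition state of the endo para path. On the exo pair I find a charge of -0.30 e on C2 at the transition state of the exo meta path and a charge of -0.28 e on C2 at the transition state of the exo para path.

One atom remains, the carbon with the ester group. I read a charge of 0.23 e on C9 at the transition state of the endo meta path and a charge of 0.21 e on C9 at the transition state of the endo para path. Its exo values are a charge of 0.24 e on C9 at the transition state of the exo meta path and a charge of 0.21 e on C9 at the transition state of the exo para path.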